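`C[C:4]#[N+:3][CH2-:7].CCC[C:1]#[C:5]C>>CCC[C:1]1=[C:5](C)[C:4](C)=[N:3][CH2:7]1`

`[CH:4]#[N+:3][CH2-:7].CCC[C:1]#[C:5]C>>CCC[C:1]1=[C:5](C)[CH:4]=[N:3][CH2:7]1`

As drawn, from left to right, either reaction is a 1,3-dipolar cycloaddition of a nitrile ylide to an alkyne.

The two structures differ at a single position: C4 of the nitrile ylide bears a methyl group in the methyl member and a hydrogen atom in the hydrogen member. In each ylide, C4 is joined by a triple bond to N3, which carries the formal positive charge, and N3 is joined to the methylene carbon C7, which carries the formal negative charge. The partner is the same internal alkyne in both members: its triple bond C5-C1 has a methyl group on C5 and a propyl chain on C1. Two bonds form in each reaction, C4-C5 and C7-C1, and no bond is drawn as breaking. The triple bond C5-C1 becomes a double bond, and the carbon-nitrogen triple bond of the ylide is drawn as a double bond in the product. The varied group stands directly on C4, an atom that takes up one of the new bonds. Each product is a ring of five atoms, one nitrogen and four carbons, with one carbon-carbon double bond and one carbon-nitrogen double bond, and the varied group remains on the carbon of the carbon-nitrogen double bond.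

Both members' barriers are counted from the separated molecules; gaps of 1.0 kcal/mol or less are left uncalled; no structure is optimised anew for either level: the geometries are those of B3LYP-D3(BJ)/def2-SVP; the numbers compared are electronic energies in the gas phase.

At B3LYP-D3(BJ)/def2-SVP the calculation gives 8.8 kcal/mol for the methyl member and 10.0 kcal/mol for the hydrogen member, a gap of 1.2 kcal/mol with the methyl member as the lower.

At B3LYP-D3(BJ)/def2-TZVP the barrier is 10.5 kcal/mol for the methyl member and 11.4 kcal/mol for the hydrogen member; at 0.9 kcal/mol apart the two are too close to call.

The methyl member's barrier moves by +1.7 kcal/mol from B3LYP-D3(BJ)/def2-SVP to B3LYP-D3(BJ)/def2-TZVP, the hydrogen member's by +1.4 kcal/mol; taken as the hydrogen member's barrier less the methyl member's, the gap is +1.2 kcal/mol at B3LYP-D3(BJ)/def2-SVP and +0.9 kcal/mol at B3LYP-D3(BJ)/def2-TZVP, a move of 0.3 kcal/mol.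

With 136 pairs of 153 reactions of this class counted, a barrier's move has a median size of 1.6 kcal/mol, a gap's move one of 0.3 kcal/mol, and eight of ten gaps move by no more than 0.6 kcal/mol; among the 99 pairs with a called gap at B3LYP-D3(BJ)/def2-SVP the order is the same at B3LYP-D3(BJ)/def2-TZVP for 87, the other way round for none and too close to call for 12; this pair is among those counted.

When a further pair of the class is taken up, the gap at B3LYP-D3(BJ)/def2-TZVP is estimated as the gap at B3LYP-D3(BJ)/def2-SVP, plus or minus 0.6 kcal/mol in eight cases of ten; a barrier by itself moves by 1.6 kcal/mol in the median, at least twice as far as a gap (0.3 kcal/mol); what is counted is what the change of level does to a pair's gap, not the error of either level.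

With 0.3 kcal/mol, the move of this pair's gap lies within the allowance of 0.6 kcal/mol; the order of the two is called at B3LYP-D3(BJ)/def2-SVP and too close to call at B3LYP-D3(BJ)/def2-TZVP.

How often such an estimate holds was counted on some computed cases of the class; for further cases it may hold less often.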